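In `COc1cccc([C:3](=[O:7])/[CH:5]=[CH:9]\[O:2][C:1](C)=O)c1>>COc1cccc(/[C:3]([O:7][C:1](C)=O)=[CH:5]/[CH:9]=[O:2])c1`, the bond to be made is O7-C1 and the bond to be broken is O2-C1. The step drawn here, read from left to right, is a 1,5-shift of an acyl group between the two oxygens of an enol ester of a 1,3-dicarbonyl compound.

The reactant is an aryl ketone. Its benzene ring carries a methoxy group meta to the point where C3 is attached. C3 is the ketone carbon: it bears that ring, the doubly bonded O7, and C5. C5 is doubly bonded to C9, and each of these two carbons carries one hydrogen. C9 also bears O2, the enol oxygen, and O2 carries an acetyl group through C1. C1 is the carbonyl carbon of that acetyl group, and its methyl group and its own doubly bonded oxygen stay on it on both sides of the arrow. As drawn, C3 and O2 are cis across C5-C9.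

O7-C1 forms and O2-C1 breaks. In the same step, four further bonds change their order as drawn. C3-C5 rises to a double bond, and C9-O2 rises to a double bond. O7-C3 drops to a single bond, and C5-C9 drops to a single bond. The chain of C3, C5 and C9 stays joined throughout, and the benzene ring and the methoxy group have no bond on the list of changes.

The product has an aldehyde at C9, with O2 as its oxygen, and a new enol ester at C3: C3 now bears O7 with the acetyl group on it. As drawn, O7 and C9 are cis across C3-C5.

Geometries from B3LYP-D3(BJ)/def2-SVP; on them electronic energies in the gas phase, barriers from the reactant at its lowest located minimum. At B3LYP-D3(BJ)/def2-SVP this step's barrier is 13.2 kcal/mol, at B3LYP-D3(BJ)/def2-TZVP 14.0 kcal/mol: a move by +0.8 kcal/mol. The class's own record, 160 steps computed alike: a median move of -0.1 kcal/mol, eight of ten from -0.5 kcal/mol to +0.7 kcal/mol: this step lies over the upper end of that span. Between B3LYP-D3(BJ)/def2-SVP and B3LYP-D3(BJ)/def2-TZVP the class's median move is small, -0.1 kcal/mol: on a next step of this class computed alike it is the allowance that counts: 0.8 kcal/mol around the barrier at B3LYP-D3(BJ)/def2-SVP with the median added, as in eight of ten or more of these steps. Held against this step: the sum, 13.1 kcal/mol, lies 0.9 kcal/mol from the barrier at B3LYP-D3(BJ)/def2-TZVP, 14.0 kcal/mol: outside the allowance.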